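Student: What barrier does this ring closure have in two kinds of calculation, and what do I allow for on a next step of its kind?

Tutor: Take the step `C[C:8]([CH:7]=[C:2](C)C)=[C:5](N)N>>C[C:8]1=[CH:7][C:2](C)(C)[C:5]1(N)N` and read off the groups at its reacting atoms: C5 carries two amino groups, C8 carries a methyl group, C7 carries one hydrogen, and C2 carries two methyl groups. This step is classed by the bonds that change in it: a carbon-carbon bond forms, a carbon-carbon single bond becomes a double bond and two carbon-carbon double bonds become single bonds; the other members are steps that start from one molecule, taken from a public data set and computed anew, that share this pattern. The sorting looks at the changing bonds and at which of them share an atom, at nothing beyond in the molecule; the members hold up to 10 non-hydrogen atoms. The reactant is an open-chain diene, with its two double bonds at C5-C8 and C2-C7, joined through the single bond C8-C7. C5 and C2 are the two ends of this chain, and the new bond C5-C2 forms between them. C5-C8 drops to a single bond, C2-C7 drops to a single bond, and C8-C7 rises to a double bond. At the saddle point the reacting atoms form a ring of four atoms. The product is a cyclobutene, a ring of four carbons. What is new in it is the direct link between its two saturated ring carbons: C5 with both amino groups and C2 with both methyl groups, each now bearing four single bonds.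

Electronic energies in the gas phase, barriers from the minimum at the reactant end of the path; both levels on geometries from B3LYP-D3(BJ)/def2-SVP. At B3LYP/def2-SVP this step's barrier is 45.9 kcal/mol, at B3LYP-D3(BJ)/def2-SVP 44.5 kcal/mol: a move by -1.4 kcal/mol. Among the 388 steps of its class computed alike the median move is -0.5 kcal/mol; between -1.2 kcal/mol and +0.1 kcal/mol lie eight of ten: this step lies under the lower end of that span. The class's median move is small, -0.5 kcal/mol, so it is the allowance that counts; for a next step computed alike expect the barrier at B3LYP-D3(BJ)/def2-SVP within 0.7 kcal/mol of its barrier at B3LYP/def2-SVP plus the class's median: in the class itself that held for eight of ten or more of the steps. Left as it stands, this step's 45.9 kcal/mol at B3LYP/def2-SVP lies 1.4 kcal/mol from its barrier at B3LYP-D3(BJ)/def2-SVP; with the median added the sum reads 45.4 kcal/mol and misses by 0.9 kcal/mol: outside the allowance. This step belongs to the 388 steps counted.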